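`C[C@@H](N)[N@@H+:1]([O-:6])[C:2](C)(C)C`

A: Two bonds carry this step. C2-N1 breaks and C2-O6 forms. The starting structure is `C[C@@H](N)[N@@H+:1]([O-:6])[C:2](C)(C)C`: N1 bears a hydrogen, the formal positive charge, the oxide O6 with its formal negative charge, and the tert-butyl carbon C2.

B: And the other end?

A: It is `CC(N)[NH:1][O:6][C:2](C)(C)C`. The tert-butyl group now stands on O6, N1 keeps its hydrogen, and both formal charges are gone. O6 stays bonded to N1 throughout, so C2 moves from one atom to its direct neighbour.

B: Then the reacting atoms are N1, C2 and O6, and nothing else changes its partners. Before you name an energy, tell me what your convention is.

A: Here it is: the level is B3LYP-D3(BJ)/def2-SVP in the gas phase and the energies are given in electronic energy, unless something else is named; a barrier is counted from the minimum at the reactant end of the path. The saddle point and the minima on both sides were optimised there, and every other level is a single point on those geometries.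

B: Then my questions are these. How high is the barrier for moving C2 from N1 to O6? What does the number do when the level is changed? And what does the dispersion term contribute?

A: Shifts come ahead of the barriers. On the dispersion term, at B3LYP-D3(BJ)/def2-SVP, in electronic energy, the D3(BJ) dispersion term raises the barrier, counted from the minimum at the reactant end of the path, by 1.9 kcal/mol.

B: That covers the level that lacks the term. What about the change of both functional and basis set?

A: For that change the single points say that going from B3LYP-D3(BJ)/def2-SVP to M06-2X/def2-TZVP//B3LYP-D3(BJ)/def2-SVP, in electronic energy in the gas phase, raises the barrier, counted from the minimum at the reactant end of the path, by 4.4 kcal/mol.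

B: Now the barriers themselves, in the same order.

A: With the geometry's own level placed at the head, on the geometries optimised at B3LYP-D3(BJ)/def2-SVP, the saddle point's and those of the minima on both sides, the barrier in electronic energy above the minimum at the reactant end of the path in the gas phase comes to 56.4 kcal/mol at B3LYP-D3(BJ)/def2-SVP, 54.4 kcal/mol at B3LYP/def2-SVP and 60.7 kcal/mol at M06-2X/def2-TZVP.

B: And the reaction energies, given separately?

A: The geometry's own level yields a reaction energy in electronic energy between the minima at the two ends of the path at B3LYP-D3(BJ)/def2-SVP in the gas phase that comes to -19.9 kcal/mol.

B: With the dispersion term left out?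

A: There the single points arrive at a reaction energy in electronic energy between the minima at the two ends of the path at B3LYP/def2-SVP//B3LYP-D3(BJ)/def2-SVP in the gas phase that comes to -23.3 kcal/mol.

B: And the remaining level?

A: For it the calculation finds a reaction energy in electronic energy between the minima at the two ends of the path at M06-2X/def2-TZVP//B3LYP-D3(BJ)/def2-SVP in the gas phase that comes to -19.7 kcal/mol.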